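Bonds to keep track of in `CC(C)(c1ccccc1)[C:2]#[CH:9].C[B:6](Cl)[Cl:8]>>CC(C)(c1ccccc1)/[C:2](=[CH:9]/[Cl:8])[B:6](C)Cl`: C2-B6 forms, C9-Cl8 forms, B6-Cl8 breaks. C2-C9 is drawn triple on the left and double on the right. Reading the left side, C2 is the inner alkyne carbon, attached to the carbon that bears two methyl groups and the phenyl ring. C9 is the alkyne end and carries the hydrogen. B6 carries a methyl group and two chlorines, and Cl8 is one of them.

Reading the right side, C2 is bonded to that same substituted carbon, to B6 and to C9. C9 holds its hydrogen and Cl8. B6 keeps its methyl group and the other chlorine, so boron has three substituents on both sides of the arrow. As drawn, from left to right, this step is a haloboration of an alkyne, boron and the halogen adding to one side over four centres.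

The saddle point and the minima on both sides were optimised at B3LYP-D3(BJ)/def2-SVP in gas phase. Every other level here is a single point on those geometries. What is open: how high is the saddle point, and how far does that number differ from level to level? What is the energy between the two sides at each level?

Convention for these notes: energies are given in electronic energy at B3LYP-D3(BJ)/def2-SVP in the gas phase and a barrier is counted from the separated molecules, unless something else is named.

Shifts come before the barriers themselves. What does the dispersion term do here? At B3LYP-D3(BJ)/def2-SVP, in electronic energy, the D3(BJ) dispersion term lowers the barrier, counted from the separated molecules, by 11.5 kcal/mol. Now the other basis set, counted from the geometry's own level. From B3LYP-D3(BJ)/def2-SVP to B3LYP/6-31G(d)//B3LYP-D3(BJ)/def2-SVP the barrier, counted from the separated molecules, rises by 10.4 kcal/mol (this shift includes the effect of dropping the dispersion correction); both barriers are in electronic energy in the gas phase. Last of the shifts, the triple-zeta single point: from B3LYP-D3(BJ)/def2-SVP to PBE0-D3(BJ)/def2-TZVP//B3LYP-D3(BJ)/def2-SVP the barrier, counted from the separated molecules, moves by 0.8 kcal/mol: the two values count as about the same; both barriers are in electronic energy in the gas phase.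

Now the barriers, in that same order of levels. Starting point for this saddle point is a 14.7 kcal/mol barrier at B3LYP-D3(BJ)/def2-SVP in the gas phase, in electronic energy, above the separated molecules. Next on the list comes a 26.2 kcal/mol barrier at B3LYP/def2-SVP//B3LYP-D3(BJ)/def2-SVP in the gas phase, in electronic energy, above the separated molecules. After that stands a 25.1 kcal/mol barrier at B3LYP/6-31G(d)//B3LYP-D3(BJ)/def2-SVP in the gas phase, in electronic energy, above the separated molecules. The list closes with a 15.5 kcal/mol barrier at PBE0-D3(BJ)/def2-TZVP//B3LYP-D3(BJ)/def2-SVP in the gas phase, in electronic energy, above the separated molecules.

On to the two sides of the arrow, levels in the same order. The computed value to start from is a -17.9 kcal/mol reaction energy at B3LYP-D3(BJ)/def2-SVP in the gas phase, in electronic energy, between the separate, relaxed molecules of the two sides. Next comes a -6.9 kcal/mol reaction energy at B3LYP/def2-SVP//B3LYP-D3(BJ)/def2-SVP in the gas phase, in electronic energy, between the separate, relaxed molecules of the two sides. Then there is a -8.4 kcal/mol reaction energy at B3LYP/6-31G(d)//B3LYP-D3(BJ)/def2-SVP in the gas phase, in electronic energy, between the separate, relaxed molecules of the two sides. The final entry is a -17.8 kcal/mol reaction energy at PBE0-D3(BJ)/def2-TZVP//B3LYP-D3(BJ)/def2-SVP in the gas phase, in electronic energy, between the separate, relaxed molecules of the two sides.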